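`C/[N:3]=[N+:1](\C)[N-:4]C(=O)C(F)(F)F.N#CC[CH:7]=[CH2:9]`

What does the group on C7 do to the barrier of this ring-forming step, and to its transition state?

I start with the cyanomethyl member: `C/[N:3]=[N+:1](\C)[N-:4]C(=O)C(F)(F)F.N#CC[CH:7]=[CH2:9]>>C[N:3]1[N:1](C)[N:4](C(=O)C(F)(F)F)[CH2:9][C@H:7]1CC#N`. One partner is `C/[N:3]=[N+:1](\C)[N-:4]C(=O)C(F)(F)F`, with three nitrogens in a row. Its end atoms are N3 and N4, and N4 carries the trifluoroacetyl group. The other partner is the alkene `[CH2:9]=[CH:7]CC#N`, with C7 and C9 as its two double-bonded carbons. I read the changes off the drawing. N3-C7 forms. N4-C9 forms. N3-N1 drops to a single bond. C7-C9 drops to a single bond.

Now the one change. The methoxycarbonyl member uses `[CH2:9]=[CH:7]C(=O)OC` as its alkene. There the ester group stands directly on C7. In the cyanomethyl member a methylene stands between C7 and the cyano group. The nitrogen partner stays the same, and so does the list of bonds that change. The varied group sits on an atom that gains a bond. C9, the methylene end, is its neighbour.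

That gives me three questions. How high is the barrier in each member? What happens at N3-C7, the bond on the carbon that carries the group? What happens at N4-C9, one atom further off?

Energies come in now, and the level is ωB97M-V/def2-TZVP//B3LYP-D3(BJ)/def2-SVP in the gas phase and the energies are given in electronic energy, unless something else is named; a barrier is counted from the separated molecules. Each member's transition state is the endo one; the exo paths are not compared here. On the barrier itself, from the methoxycarbonyl member to the cyanomethyl member the barrier in electronic energy above the separated molecules at ωB97M-V/def2-TZVP//B3LYP-D3(BJ)/def2-SVP in the gas phase goes up by 8.4 kcal/mol, from 5.6 kcal/mol to 14.0 kcal/mol.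

I take the transition states one bond at a time, and I begin at the changed carbon. N3-C7 at the transition state of the cyanomethyl member, 2.13 Å, is shorter than that bond at the transition state of the methoxycarbonyl member, 2.27 Å. A distance is one measure of progress, and bond order is another: the bond orders are of Wiberg's kind, in the IAO basis, at B3LYP-D3(BJ)/def2-SVP. For this bond, the share of its change in bond order that N3-C7 has made at the transition state of the cyanomethyl member, 41%, is larger than that at the transition state of the methoxycarbonyl member, 30%.

Now I move to the methylene end. N4-C9 at the transition state of the cyanomethyl member, 2.03 Å, is longer than that bond at the transition state of the methoxycarbonyl member, 1.94 Å. Its bond order gives the second measure, and the share of its change in bond order that N4-C9 has made at the transition state of the methoxycarbonyl member, 47%, and that at the transition state of the cyanomethyl member, 43%, are about the same.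

I set the two new bonds of the cyanomethyl member side by side. N4-C9 and N3-C7 are about equally far along at the transition state of the cyanomethyl member.

Where does each transition state stand on the path? The transition state of the cyanomethyl member is central, and the transition state of the methoxycarbonyl member is early.

Where does each step end? In the calculation, the reaction energy in electronic energy between the separate, relaxed molecules of the two sides at ωB97M-V/def2-TZVP//B3LYP-D3(BJ)/def2-SVP in the gas phase for the methoxycarbonyl member, -44.1 kcal/mol, is higher than that for the cyanomethyl member, -47.1 kcal/mol.

I take a second look at the two barriers: the barrier in electronic energy above the separated molecules at B3LYP-D3(BJ)/def2-SVP in the gas phase for the cyanomethyl member, 4.5 kcal/mol, is higher than that for the methoxycarbonyl member, -3.3 kcal/mol.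

Does the N4-C9 distance at the transition state go along with the barrier here?

In this pair the lower barrier in electronic energy above the separated molecules at ωB97M-V/def2-TZVP//B3LYP-D3(BJ)/def2-SVP in the gas phase goes with the shorter N4-C9 distance at the transition state.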